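`[c:9]1(-[c:2]2[cH:3]ccc3ccc[cH:8][c:6]32)[cH:4]nn2[c:10]1[nH:1]nc(c2=O)-c1n[nH]cc1`

The groups beside the moving bond C9-C2 come from a naphthalene and a fused bicyclic core, drawn here as `[c:9]1(-[c:2]2[cH:3]ccc3ccc[cH:8][c:6]32)[cH:4]nn2[c:10]1[nH:1]nc(c2=O)-c1n[nH]cc1`. The naphthalene joins through C2, the carbon next to its ring-fusion atom C6, and the core joins through C9, a carbon of its five-membered ring. Around C9-C2, C10 belongs to a fused ring, C4 bears a hydrogen, C6 belongs to a fused ring and C3 bears a hydrogen. H1 sits on the ring nitrogen bonded to C10, and H8 sits on the naphthalene carbon bonded to C6. What happens here is a biaryl-type turn through the plane. The pyrazolyl ring and the carbonyl group sit on the six-membered ring of the core, well away from C9-C2. Both energies and geometries stem from OrbMol v2 (a neural network potential).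

The forecaster took the pyrazolyl and carbonyl groups to lie too far off to act through anything but faint electronic effects. In the flat form the forecaster found crowding on both edges, and judged H4 pressing into the peri hydrogen H8 to be the harder contact, though the outward splay of substituents on a five-membered ring was thought to soften it compared with a phenyl ring. On the other edge H1 met H3, a moderate but real encounter, as the wide exterior angle at C10 tilted the nitrogen away. This arrangement set the smaller partner, C4 with its hydrogen, against the peri side, and the forecaster therefore took it for the cheaper of the passages through the plane. Some energy was thought to return at planarity through conjugation between the rings, bending of bonds and angles was counted on to relieve strain, and H1, being acidic, was allowed a weak attraction to the naphthalene face in twisted forms, which steadied the minimum a little. From all this the forecaster pictured a strongly twisted start, somewhat under perpendicular as in other aryl naphthalenes but a little flatter on account of the five-membered ring. The barrier was put at a moderate value.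

The calculation then followed the turn from start to end. At the top C10 faces C3 and C4 faces C6. The passage with C10 facing C6 was not computed. At the outset the angle between the two ring planes is about 55°, at the top 3°, at the finish about 55°. The guess for the twist at the start, 58°, lay about 3° too wide. At the top the torsion C10-C9-C2-C6 comes to 174°. On the edge where C10 faces C3, the closest contact at the top is H1···H3 at 1.70 Å, and on the edge where C4 faces C6, the closest contact at the top is H4···H8 at 1.76 Å. Judged by these distances, the guess that H4···H8 would be the harder contact did not hold. The remaining geometry concerns the moving bond and the core. C9-C2 reads 1.48 Å at the top, against 1.47 Å at the outset and 1.47 Å at the finish. The angle C4-C9-C2 keeps the value 131° from start to end. The potential was trained to match ωB97M-V/def2-TZVPD. Energies along the path come from these same geometries. Gas-phase electronic energy is meant, measured from the starting form. The turn requires a climb of 10.2 kcal/mol to the saddle point. The path was traced from one starting conformer. The end minus the start is 0.1 kcal/mol, too little to call one the lower. For the barrier the guess came to 7.0 kcal/mol, 3.2 kcal/mol too low.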